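Start with what is drawn, and take your time over it: `CC(C)(C)[S@:1](=O)[O:4][CH2:7][CH:2]=[C:3](C)C>>CC(C)(C)[S@@:1](=O)([C:3](C)(C)[CH:2]=[CH2:7])=[O:4]`. On the left, S1 carries a tert-butyl group, a doubly bonded oxygen and O4. O4 is bonded to the methylene carbon C7, C7 is bonded to C2, and C2 is double-bonded to C3, which bears two methyl groups. On the right, S1 holds two oxygens and two carbon groups: the tert-butyl group and C3, which keeps its two methyl groups and now carries a vinyl group made of C2 and C7.

The step drawn here, read from left to right, is a [2,3] rearrangement of an allyl sulfinate to an allyl sulfone.

What has to change? C3-S1 forms and C7-O4 breaks. C2-C7 rises to a double bond, C3-C2 drops to a single bond, and O4-S1 rises to a double bond. At the transition state, the reacting atoms form a ring of five atoms.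

Now for your questions. How high is the barrier of this step? From which point is it counted? Does the number depend on the level and on the medium?

To answer them, read every energy as electronic energy at ωB97M-V/def2-TZVP on geometries from B3LYP-D3(BJ)/def2-SVP in the gas phase unless the sentence names something else, and every barrier as measured from the reactant at its lowest located minimum. The step has a barrier above the reactant at its lowest located minimum, in electronic energy at ωB97M-V/def2-TZVP//B3LYP-D3(BJ)/def2-SVP in the gas phase that comes to 33.8 kcal/mol.

Where else can a count start? The minimum at the reactant end of the path is a starting point of its own. Taken from there, the step shows a barrier above the minimum at the reactant end of the path, in electronic energy at ωB97M-V/def2-TZVP//B3LYP-D3(BJ)/def2-SVP in the gas phase that comes to 33.8 kcal/mol.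

Now keep the structures and change the level. On the geometries optimised at B3LYP-D3(BJ)/def2-SVP, the saddle point's and those of the minima on both sides, the barrier in electronic energy above the reactant at its lowest located minimum in the gas phase comes to 31.2 kcal/mol at B3LYP-D3(BJ)/def2-SVP, 25.4 kcal/mol at B3LYP-D3(BJ)/def2-TZVP, 28.4 kcal/mol at PBE0-D3(BJ)/def2-TZVP, 38.5 kcal/mol at ωB97X-D/def2-SVP and 33.8 kcal/mol at ωB97M-V/def2-TZVP.

How does each of these stand against the level of the geometry itself? Staying with one functional, going from B3LYP-D3(BJ)/def2-SVP to B3LYP-D3(BJ)/def2-TZVP//B3LYP-D3(BJ)/def2-SVP, in electronic energy in the gas phase, lowers the barrier, counted from the reactant at its lowest located minimum, by 5.8 kcal/mol. Changing the functional as well as the basis, going from B3LYP-D3(BJ)/def2-SVP to PBE0-D3(BJ)/def2-TZVP//B3LYP-D3(BJ)/def2-SVP, in electronic energy in the gas phase, lowers the barrier, counted from the reactant at its lowest located minimum, by 2.8 kcal/mol. Changing the functional alone, going from B3LYP-D3(BJ)/def2-SVP to ωB97X-D/def2-SVP//B3LYP-D3(BJ)/def2-SVP, in electronic energy in the gas phase, raises the barrier, counted from the reactant at its lowest located minimum, by 7.3 kcal/mol.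

Last, put a solvent around the molecule. You have two solvents here, each with two continuum models, so take them in turn. For the first solvent, the barrier, counted from the reactant at its lowest located minimum, falls by 4.0 kcal/mol on the way from the gas phase into a conductor-like polarizable continuum model of acetonitrile, at B3LYP-D3(BJ)/def2-SVP, in electronic energy. With its other model, the barrier, counted from the reactant at its lowest located minimum, falls by 2.7 kcal/mol on the way from the gas phase into the SMD (solvation model based on density) continuum model of acetonitrile, at B3LYP-D3(BJ)/def2-SVP, in electronic energy. For the second solvent, the barrier, counted from the reactant at its lowest located minimum, falls by 2.1 kcal/mol on the way from the gas phase into a conductor-like polarizable continuum model of toluene, at B3LYP-D3(BJ)/def2-SVP, in electronic energy. With its other model, the barrier, counted from the reactant at its lowest located minimum, moves by 0.8 kcal/mol, which counts as about the same, on the way from the gas phase into the SMD (solvation model based on density) continuum model of toluene, at B3LYP-D3(BJ)/def2-SVP, in electronic energy.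

And where does the step lead? The path ends with an 8.4 kcal/mol reaction energy between the minima at the two ends of the path, in electronic energy at B3LYP-D3(BJ)/def2-SVP in the gas phase. The calculation closes with a -4.0 kcal/mol reaction energy between the minima at the two ends of the path, in electronic energy at ωB97M-V/def2-TZVP//B3LYP-D3(BJ)/def2-SVP in the gas phase.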